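`CC[N:4](C)[O:7][C:3](C)(C)C`

Two bonds to deal with. C3-O7 breaks. C3-N4 forms. I start from `CC[N:4](C)[O:7][C:3](C)(C)C` and I have to arrive at `CC[N+:4](C)([O-:7])[C:3](C)(C)C`.

Let me read the structures. C3 is the central carbon of the tert-butyl group; it carries three methyl groups and is bonded to O7. O7 is bonded to N4. N4 also carries an ethyl group and a methyl group. In the product C3 is bonded to N4, and O7 is bonded to N4 alone. N4 now carries a formal positive charge; O7 has a formal negative charge. The tert-butyl group has moved from oxygen to the neighbouring nitrogen, and the nitrogen-oxygen bond is still drawn on both sides. That is the whole step.

Now I need an energy, and an energy needs a convention. I fix it here: unless something else is named, an energy here is an electronic energy at B3LYP-D3(BJ)/def2-SVP in the gas phase, and a barrier is counted from the minimum at the reactant end of the path. The saddle point and the minima on both sides were optimised at B3LYP-D3(BJ)/def2-SVP; every other level is a single point on those geometries.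

What is open? How much of the barrier belongs to the dispersion term? What does going to the other level do to the barrier? How high is the barrier at each level?

I take the dispersion term to begin with. The calculation finds that at B3LYP-D3(BJ)/def2-SVP, in electronic energy, the D3(BJ) dispersion term lowers the barrier, counted from the minimum at the reactant end of the path, by 1.8 kcal/mol.

Next the other functional with its own basis set. Here going from B3LYP-D3(BJ)/def2-SVP to M06-2X/def2-TZVP//B3LYP-D3(BJ)/def2-SVP, in electronic energy in the gas phase, raises the barrier, counted from the minimum at the reactant end of the path, by 4.0 kcal/mol.

Those are the shifts. Now the barriers themselves, same order of levels. Computed for this tert-butyl shift, the barrier in electronic energy above the minimum at the reactant end of the path in the gas phase, always with the saddle point and the minima on both sides as optimised at B3LYP-D3(BJ)/def2-SVP, comes to 73.1 kcal/mol at B3LYP-D3(BJ)/def2-SVP, 74.9 kcal/mol at B3LYP/def2-SVP and 77.0 kcal/mol at M06-2X/def2-TZVP.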